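How high is the barrier of this step, and what margin do I keep when I carry it over to a further step of its class?

Good question, and we begin with the drawing. Take the groups on the reacting atoms in `Oc1ccc([C:7]([CH2:5][CH2:8][CH:6]=[CH2:3])=[CH2:4])cc1>>Oc1ccc([C:7](=[CH2:5])[CH2:4][CH2:3][CH:6]=[CH2:8])cc1`: C7 carries a benzene ring with a hydroxy group para to it, C6 carries one hydrogen, and C3 and C4 are bare methylene ends. The step drawn here, read from left to right, is a Cope rearrangement. The molecules on the two sides of this step are the same, though atoms have changed places: the step is degenerate.

The reactant holds two double bonds, C7-C4 and C3-C6, and C5 and C8 are the two methylene groups of the chain between C7 and C6. In the step, C3-C4 forms and C8-C5 breaks. C7-C4 drops to a single bond, C3-C6 drops to a single bond, C5-C7 rises to a double bond, and C6-C8 rises to a double bond. At the saddle point the six reacting atoms form a ring, boat in shape. What is new in the product is a link of two methylene groups, C4 and C3, between C7 and C6, with C5 and C8 now methylene ends.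

In this class one molecule passes through the saddle point; its barriers here are measured from the reactant at its lowest located minimum, at B3LYP-D3(BJ)/def2-SVP, gas phase, on that level's own geometries and harmonic frequencies. The energy that vibrations keep at absolute zero, the zero-point energy, differs between starting point and saddle point: that difference is added to the electronic barrier. For this step the calculation gives 38.3 kcal/mol in electronic energy and 37.2 kcal/mol with zero-point energy: its correction is -1.1 kcal/mol. The class is counted over 506 steps: their median correction is -1.1 kcal/mol, and four in five of them fall between -1.5 kcal/mol and -0.5 kcal/mol; the step told here lies inside that range. The rule to carry over: electronic barrier less 1.1 kcal/mol gives the barrier with zero-point energy, within 0.6 kcal/mol for at least four in five counted steps. Here: 37.2 kcal/mol with the median correction, 37.2 kcal/mol by the calculation: 0.0 kcal/mol apart, inside the margin.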